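For the step `FC(F)/[CH:2]=[CH:7]/[CH:8]=[CH:4]/COC[CH:6]=[CH2:5]>>FC(F)[C@H:2]1[CH2:5][C@H:6]2COC[C@H:4]2[CH:8]=[CH:7]1`, how high is the barrier, how long are the two new bonds at the transition state, and where along the path does that transition state lie?

The forecaster could see the structures, the bonds that change, the level and the medium; it could see no number of the calculation. As drawn, from left to right, this step is an intramolecular Diels-Alder reaction. The drawing settles the roles. The chain C2, C7, C8, C4 is the diene, with C7 next to C2 and C8 next to C4. C2 bears the difluoromethyl group. The vinyl group is the dienophile: C5 is its terminal methylene, and C6 is its inner carbon. C6 is tied to C4 through a tether of two methylene groups around one oxygen atom. Two bonds form, C2-C5 and C4-C6. C8-C7 rises to a double bond, while C4-C8, C7-C2 and C6-C5 each drop to a single bond. The product holds a six-membered carbocycle fused to a five-membered ring that contains the oxygen. The carbocycle runs through C2, C5, C6, C4, C8 and C7, and the oxygen ring shares C4 and C6 with it.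

From these structures the forecaster judged that neither partner was strongly polarized. It reasoned that the dienophile was a plain terminal alkene and that the difluoromethyl group would perturb the diene only mildly. The forecaster expected a barrier suited to a thermal reaction of two essentially unactivated partners. That barrier should be lowered by the preorganizing help of the short tether. The forecaster thought the fluorinated group should lower it as well, by drawing electrons inductively from C2. The two new bonds were expected to be unequal. The forecaster reasoned that the short tether would enforce C4-C6 at the more substituted dienophile carbon, so that bond should be the shorter one. The forecaster expected C2-C5 to be the longer one, between the substituted diene end and the terminal methylene. The transition state was expected to sit roughly midway along the path, central and neither clearly early nor late.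

The height of the climb is the opening question. In the calculation, the level is ωB97M-V/def2-TZVP//B3LYP-D3(BJ)/def2-SVP in the gas phase, the energies are given in electronic energy and a barrier is counted from the minimum at the reactant end of the path, unless something else is named. The calculation gives this step a barrier that comes to 21.2 kcal/mol above the minimum at the reactant end of the path, in electronic energy at ωB97M-V/def2-TZVP//B3LYP-D3(BJ)/def2-SVP in the gas phase. The blind forecast of 25.0 kcal/mol for the barrier in electronic energy above the minimum at the reactant end of the path at ωB97M-V/def2-TZVP//B3LYP-D3(BJ)/def2-SVP in the gas phase came out 3.8 kcal/mol too high. The path runs in one stage. The step closes with a -44.5 kcal/mol reaction energy between the minima at the two ends of the path, in electronic energy at ωB97M-V/def2-TZVP//B3LYP-D3(BJ)/def2-SVP in the gas phase.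

The geometry of the saddle point comes next. Its shape is cis, and the two rings meet there at C4-C6. The two atoms on C4 and C6 that lie in neither ring stand on the same side of that bond. The optimised structure has a C4-C6 distance of 2.29 Å at the transition state, against a C4-C6 distance of 1.55 Å at the product end of the path. The blind forecast of 2.18 Å for C4-C6 at the transition state came out 0.11 Å too short, which counts as a hit. For the other new bond, the structure has a C2-C5 distance of 2.23 Å, against a C2-C5 distance of 1.53 Å at the product end of the path. The blind forecast of 2.32 Å for C2-C5 at the transition state came out 0.09 Å too long, which counts as a hit. The guess that C4-C6 would be the shorter new bond does not hold, however: C2-C5 is slightly shorter at this transition state.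

The electronic picture remains. The charges are IAO charges and the bond orders are of Wiberg's kind, in the IAO basis, at B3LYP-D3(BJ)/def2-SVP. Charges come in pairs here, reactant and saddle point. One end of the chain gives C4 with a charge of -0.13 e at the reactant end of the path and C4 with a charge of -0.14 e at the transition state. Its partner on the vinyl group gives C6 with a charge of -0.14 e at the reactant end of the path and C6 with a charge of -0.14 e at the transition state. The other end of the chain gives C2 with a charge of -0.18 e at the reactant end of the path and C2 with a charge of -0.15 e at the transition state. The terminal methylene gives C5 with a charge of -0.28 e at the reactant end of the path and C5 with a charge of -0.27 e at the transition state.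

Among the bonds of the chain, the saddle point has C8-C7 with a bond order of 1.38, C4-C8 with a bond order of 1.50 and C7-C2 with a bond order of 1.47. The vinyl group has C6-C5 with a bond order of 1.54. The new bonds stand at C4-C6 with a bond order of 0.31 and C2-C5 with a bond order of 0.37. As a pair, they have a synchronicity of 0.92 at the transition state. C4-C6 has covered 31% of the way to its product bond order at the transition state, and C2-C5 has covered 36% of the way to its product bond order. On average the two forming bonds stand at 34% of their change in bond order. On the position of the saddle point, the blind forecast that the transition state would be central does not hold: the saddle point is early.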